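Notes to self: one pair, one changed group.

Start with the drawings. In `CC/[N:6]=[C:1](\C)[N:3](c1ccco1)[C:4](C)=O`, N3 carries an acetyl group, whose carbonyl carbon is C4, and a 2-furyl ring. C1 bears a methyl group and stands between N3 and N6, and N6 has an ethyl group and a double bond to C1. In `CC/[N:6]=[C:1](\C)[N:3](CC(=O)OC)[C:4](C)=O`, the 2-furyl ring on N3 is replaced by the (methoxycarbonyl)methyl group, a saturated carbon that carries the ester group. Everything else in the two molecules is the same.

The step as drawn, for the 2-furyl member: `CC/[N:6]=[C:1](\C)[N:3](c1ccco1)[C:4](C)=O>>CC[N:6](/[C:1](C)=[N:3]/c1ccco1)[C:4](C)=O`. The acetyl group moves between the two nitrogens: C4-N6 forms and C4-N3 breaks, while N3-C1 rises to a double bond and C1-N6 drops to a single bond. The changed group therefore stands directly on a reacting atom, the one that loses C4.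

What should that one group do to the step? The forecaster reasoned that the saturated carbon would leave the lone pair of N3 free for the acetyl carbonyl, which would make C4-N3 hard to stretch. It reasoned that the 2-furyl ring would compete for that lone pair and loosen C4-N3 in the reactant. The forecaster expected the ring to spread the negative charge developing on N3 at the transition state. It expected the ring to conjugate with the new double bond in the product and to bring the transition state down with it. On balance the forecaster expected the 2-furyl member to have the lower barrier and guessed a size for the gap.

What follows is electronic energy at ωB97M-V/def2-TZVP on geometries from B3LYP-D3(BJ)/def2-SVP in the gas phase wherever nothing else is named, with each barrier counted from the reactant at its lowest located minimum. The blind forecast that the 2-furyl member would have the lower barrier holds: the barrier in electronic energy above the reactant at its lowest located minimum at ωB97M-V/def2-TZVP//B3LYP-D3(BJ)/def2-SVP in the gas phase for the 2-furyl member, 27.8 kcal/mol, is lower than that for the (methoxycarbonyl)methyl member, 31.0 kcal/mol. On the size of the gap, the blind forecast of 2.5 kcal/mol for the gap by which the 2-furyl member would lie below the other, both barriers taken in electronic energy above the reactant at its lowest located minimum at ωB97M-V/def2-TZVP//B3LYP-D3(BJ)/def2-SVP in the gas phase, came out 0.7 kcal/mol too small, which counts as a hit. Set member against member, the barrier in electronic energy above the reactant at its lowest located minimum at ωB97M-V/def2-TZVP//B3LYP-D3(BJ)/def2-SVP in the gas phase of the (methoxycarbonyl)methyl member lies 3.2 kcal/mol above that of the 2-furyl member.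

What do the two transition states look like, bond by bond? By bond order is meant the Wiberg bond order in the IAO basis, at B3LYP-D3(BJ)/def2-SVP. The changed group stands on N3. The bond to ask about next is C4-N3, set beside its partner C4-N6. At the transition state of the 2-furyl member, C4-N3 and C4-N6 are about equally far along, and C4-N6 and C4-N3 are about equally far along at the transition state of the (methoxycarbonyl)methyl member. Now the forming bond on its own: C4-N6 has covered 44% of the way to its product bond order at the transition state of the 2-furyl member, and C4-N6 has covered 49% of the way to its product bond order at the transition state of the (methoxycarbonyl)methyl member. Across the shares of bond change, the two members are about the same in the mean share of their change in bond order that the two forming and breaking bonds have made, the share of its change in bond order that C4-N3 has made and the synchronicity, all at the transition state. On the position along the path, the transition state is central in both members.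

As for where the step ends, the reaction energy in electronic energy between the separate, relaxed molecules of the two sides at ωB97M-V/def2-TZVP//B3LYP-D3(BJ)/def2-SVP in the gas phase for the (methoxycarbonyl)methyl member, 0.1 kcal/mol, is higher than that for the 2-furyl member, -4.0 kcal/mol.

From the method that made the geometries, the barrier in electronic energy above the reactant at its lowest located minimum at B3LYP-D3(BJ)/def2-SVP in the gas phase for the (methoxycarbonyl)methyl member, 30.0 kcal/mol, is higher than that for the 2-furyl member, 24.4 kcal/mol.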